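How high is the barrier of this step, if one saddle point can be quoted as several numbers?

Let us take it slowly and start with the drawing: `COC(=O)[N-:4][N+:2](C)=[CH2:1].FC(F)(F)C[C:6]#[CH:5]>>COC(=O)[N:4]1[N:2](C)[CH2:1][C:6](CC(F)(F)F)=[CH:5]1`. N4 carries a methoxycarbonyl group and the negative charge. N2 carries a methyl group and the positive charge, and it is double-bonded to the methylene carbon C1. On the alkyne, C5 is the terminal carbon with its hydrogen, and C6 carries the trifluoroethyl group. Two bonds form, C1-C6 and N4-C5. C1-N2 drops to a single bond, and C6-C5, a triple bond on the left, is a double bond on the right. The product is a five-membered ring.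

As drawn, from left to right, this step is a 1,3-dipolar cycloaddition of an azomethine imine to an alkyne.

The forecaster reasoned that the ester carbonyl beside N4 should delocalize the negative charge. That should leave the dipole less reactive and raise the barrier. The forecaster reasoned that trading the triple bond and the carbon-nitrogen double bond for two new single bonds and a ring double bond should release energy.

Now to the calculation. The level is ωB97M-V/def2-TZVP//B3LYP-D3(BJ)/def2-SVP in the gas phase, the energies are given in electronic energy and a barrier is counted from the separated molecules, unless something else is named. The step has a barrier of 6.1 kcal/mol above the separated molecules, in electronic energy at ωB97M-V/def2-TZVP//B3LYP-D3(BJ)/def2-SVP in the gas phase. The blind forecast of 17.0 kcal/mol for the barrier in electronic energy above the separated molecules at ωB97M-V/def2-TZVP//B3LYP-D3(BJ)/def2-SVP in the gas phase turned out 10.9 kcal/mol too high.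

Bare electronic energy is where the count begins, and the other kinds of energy come in turn. With zero-point energy included, the step shows a barrier of 7.4 kcal/mol above the separated molecules, in electronic energy with zero-point energy at ωB97M-V/def2-TZVP//B3LYP-D3(BJ)/def2-SVP in the gas phase. Enthalpy comes next, with a barrier of 7.0 kcal/mol above the separated molecules, in enthalpy at ωB97M-V/def2-TZVP//B3LYP-D3(BJ)/def2-SVP in the gas phase.

The free energy of activation is the free energy of the saddle point minus that of the starting molecules, the quantity on which a rate depends.

The harmonic treatment gives a barrier of 20.2 kcal/mol above the separated molecules, in free energy (harmonic, 1 atm) at ωB97M-V/def2-TZVP//B3LYP-D3(BJ)/def2-SVP in the gas phase. The low-mode treatment gives a barrier of 21.1 kcal/mol above the separated molecules, in free energy (low modes after Grimme, 1 atm) at ωB97M-V/def2-TZVP//B3LYP-D3(BJ)/def2-SVP in the gas phase. Changing the standard state yields a barrier of 18.3 kcal/mol above the separated molecules, in free energy (harmonic, 1 M) at ωB97M-V/def2-TZVP//B3LYP-D3(BJ)/def2-SVP in the gas phase. With the low modes treated after Grimme, the same change yields a barrier of 19.2 kcal/mol above the separated molecules, in free energy (low modes after Grimme, 1 M) at ωB97M-V/def2-TZVP//B3LYP-D3(BJ)/def2-SVP in the gas phase.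

There remains the starting point of the count, since the two partners can also set out from the complex that they form. From there the climb comes out as a barrier of 13.0 kcal/mol above the complex of the two partners, in electronic energy at ωB97M-V/def2-TZVP//B3LYP-D3(BJ)/def2-SVP in the gas phase. Free energy from the same complex gives a barrier of 14.6 kcal/mol above the complex of the two partners, in free energy (low modes after Grimme, 1 atm) at ωB97M-V/def2-TZVP//B3LYP-D3(BJ)/def2-SVP in the gas phase.

Last, consider where the step leads. The path ends with a reaction energy that comes to -61.4 kcal/mol between the minima at the two ends of the path, in electronic energy at ωB97M-V/def2-TZVP//B3LYP-D3(BJ)/def2-SVP in the gas phase. The geometry method has a reaction energy that comes to -60.6 kcal/mol between the minima at the two ends of the path, in electronic energy at B3LYP-D3(BJ)/def2-SVP in the gas phase. The full step has a reaction energy that comes to -68.3 kcal/mol between the separate, relaxed molecules of the two sides, in electronic energy at ωB97M-V/def2-TZVP//B3LYP-D3(BJ)/def2-SVP in the gas phase. The blind forecast of -45.0 kcal/mol for the reaction energy in electronic energy between the separate, relaxed molecules of the two sides at ωB97M-V/def2-TZVP//B3LYP-D3(BJ)/def2-SVP in the gas phase turned out 23.3 kcal/mol too high.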